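Let us put on the board what the forecaster could see, and what not. It had the two drawn structures, `NC(=O)[C@@H:7]([C:1]#[CH:6])[O:9][CH:3]=[CH2:8]` and `NC(=O)[CH:7]=[C:1]=[CH:6][CH2:8][CH:3]=[O:9]`, the list of bonds that change, and the method; it had no energy, no length and no bond order from the calculation. We read the drawing the same way. C7 carries the amide group, the alkyne carbon C1 and the ether oxygen O9. O9 is bonded to C3, and C3 to the terminal vinyl carbon C8. At the other end, C1 is bonded to the terminal alkyne carbon C6. Going from left to right, C8-C6 forms and O9-C7 breaks. C3-O9 and C7-C1 rise to double bonds, C1-C6 drops from a triple to a double bond and C8-C3 drops to a single bond. The reacting atoms O9, C7, C1, C6, C8 and C3 close a ring of six atoms at the transition state, with the amide carbonyl group s-cis to the forming C7-C1 double bond.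

Now the reasoning from the structures alone. The forecaster reasoned that the amide group on C7 could take up electron density as the carbon-oxygen bond loosens, and that this should bring the barrier down somewhat. It thought that the cost of building the allene would push the other way, and that poor overlap between the alkyne terminus and the vinyl carbon should do the same. For the geometry, the forecaster pictured a stretched carbon-oxygen bond beside a carbon-carbon contact that would still be long. Bond making and bond breaking were both expected to stand about midway, so the forecaster judged that the transition state would be central.

We turn to the optimised saddle point, which carries a single imaginary frequency of 441i cm-1. Take the new carbon-carbon contact: the structure has a C8-C6 distance of 2.34 Å at the transition state, on its way to a C8-C6 distance of 1.51 Å at the product end of the path. The blind forecast of 2.25 Å for C8-C6 at the transition state is 0.09 Å shorter than the calculated value and counts as a hit. The ether bond starts from an O9-C7 distance of 1.43 Å at the reactant end of the path, and the saddle point shows an O9-C7 distance of 1.88 Å at the transition state. On that length: the forecast of 1.95 Å for O9-C7 is 0.07 Å longer than the calculated value and counts as a hit.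

How far have the bonds come by another yardstick? A word on definitions before we go on: the charges are IAO charges and the bond orders are of Wiberg's kind, in the IAO basis, at B3LYP-D3(BJ)/def2-SVP. Along the ring we find C8-C6 with a bond order of 0.26 at the transition state and O9-C7 with a bond order of 0.46. Translated into progress, C8-C6 stands at 26% of its change in bond order, and O9-C7 stands at 50% of its change in bond order. For the pair, the two forming and breaking bonds have made 38% of their change in bond order on average. As to where the saddle point lies on the path, the blind forecast that the transition state would be central does not hold: the transition state is early.

What remains is the height of the climb. Our convention for energies: the level is ωB97M-V/def2-TZVP//B3LYP-D3(BJ)/def2-SVP in the gas phase and the energies are given in free energy (harmonic, 1 atm), unless something else is named; a barrier is counted from the reactant at its lowest located minimum. The overall change comes out as a -27.1 kcal/mol reaction energy in free energy (harmonic, 1 atm) between the separate, relaxed molecules of the two sides at ωB97M-V/def2-TZVP//B3LYP-D3(BJ)/def2-SVP in the gas phase. For the climb itself the calculation gives a barrier of 32.0 kcal/mol in free energy (harmonic, 1 atm) above the reactant at its lowest located minimum at ωB97M-V/def2-TZVP//B3LYP-D3(BJ)/def2-SVP in the gas phase. Set against this number, the blind forecast of 29.0 kcal/mol for the barrier in free energy (harmonic, 1 atm) above the reactant at its lowest located minimum at ωB97M-V/def2-TZVP//B3LYP-D3(BJ)/def2-SVP in the gas phase lies 3.0 kcal/mol under the calculated value.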